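Let us put the step on the board and read it slowly: `O=[C:9]1[CH:1]=[C:8](c2ccco2)[CH2:2]1>>O=[C:9]=[CH:1][C:8](c1ccco1)=[CH2:2]`. The drawn reactant has a four-membered ring made of C9, C1, C8 and C2. C9 carries the carbonyl oxygen, C8 carries the furan ring, C1 bears one hydrogen, and C2 is a methylene group joined to C9 and to C8. On the right the ring is gone. C9-C2 breaks. C9-C1 rises to a double bond, and C9 keeps its oxygen as the end of a chain. C8-C2 rises to a double bond, which leaves a methylene end on C8. C1-C8 drops to a single bond, and the furan ring stays on C8 throughout.

The step drawn here, read from left to right, is an electrocyclic ring opening of a cyclobutenone to a vinylketene.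

Now we ask of this one saddle point: how high is the barrier? From where do we count it? And what happens to the number when we keep the structures and change the method behind the energy?

We need a convention before any energy goes on the board: the level is ωB97M-V/def2-TZVP//B3LYP-D3(BJ)/def2-SVP in the gas phase, the energies are given in electronic energy and a barrier is counted from the reactant at its lowest located minimum, unless something else is named. Counted that way, the calculation arrives at a barrier of 28.6 kcal/mol in electronic energy above the reactant at its lowest located minimum at ωB97M-V/def2-TZVP//B3LYP-D3(BJ)/def2-SVP in the gas phase.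

The path also has a minimum of its own at the reactant end, and we can start the count there. From that point we write a barrier of 27.6 kcal/mol in electronic energy above the minimum at the reactant end of the path at ωB97M-V/def2-TZVP//B3LYP-D3(BJ)/def2-SVP in the gas phase.

Next comes the level of theory, with the geometries left alone. Keeping the structures of the saddle point and of the minima on both sides as B3LYP-D3(BJ)/def2-SVP gave them, the barrier in electronic energy above the reactant at its lowest located minimum in the gas phase is 26.0 kcal/mol at B3LYP-D3(BJ)/def2-SVP, 27.3 kcal/mol at B3LYP/6-31G(d), 27.9 kcal/mol at PBE0-D3(BJ)/def2-TZVP, 29.5 kcal/mol at ωB97X-D/def2-TZVP and 28.6 kcal/mol at ωB97M-V/def2-TZVP.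

Let us take each shift against the level that produced the geometries. Going from B3LYP-D3(BJ)/def2-SVP to B3LYP/6-31G(d)//B3LYP-D3(BJ)/def2-SVP, in electronic energy in the gas phase, raises the barrier, counted from the reactant at its lowest located minimum, by 1.3 kcal/mol. Next, going from B3LYP-D3(BJ)/def2-SVP to PBE0-D3(BJ)/def2-TZVP//B3LYP-D3(BJ)/def2-SVP, in electronic energy in the gas phase, raises the barrier, counted from the reactant at its lowest located minimum, by 1.9 kcal/mol. Then, going from B3LYP-D3(BJ)/def2-SVP to ωB97X-D/def2-TZVP//B3LYP-D3(BJ)/def2-SVP, in electronic energy in the gas phase, raises the barrier, counted from the reactant at its lowest located minimum, by 3.5 kcal/mol.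

Where does the step lead? The step has a reaction energy that comes to 0.8 kcal/mol in electronic energy between the minima at the two ends of the path at B3LYP-D3(BJ)/def2-SVP in the gas phase. It also has a reaction energy that comes to 1.2 kcal/mol in electronic energy between the minima at the two ends of the path at ωB97M-V/def2-TZVP//B3LYP-D3(BJ)/def2-SVP in the gas phase.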